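`c1cncc([C:3](=[O:8])[SiH3:9])c1`

What is actually on C3? As drawn, it carries three partners: the doubly bonded O8, the silyl group through Si9, and a pyridine ring. Check the ring too: its nitrogen stands one ring carbon away from the point of attachment. O8 has no other partner on the left side, and Si9 has only C3 and its three hydrogens. The step as drawn is `c1cncc([C:3](=[O:8])[SiH3:9])c1>>c1cncc([C:3][O:8][SiH3:9])c1`. The step drawn here, read from left to right, is a 1,2-shift of silicon from carbon to oxygen in an acylsilane. Read the two sides against each other. The Si9-C3 bond breaks, the Si9-O8 bond forms, and C3-O8 drops to a single bond. C3 ends with two neighbours, O8 and the ring carbon, and O8 now stands between C3 and Si9.

What should one make of that from the structures alone? The forecaster reasoned that silicon would be comfortable bridging C3 and O8. It argued that the loss of the carbon-oxygen double bond should outweigh the gain of the Si9-O8 bond. It concluded that the step should be uphill and that the transition state should lie late. At that point Si9 would already be largely attached to O8, and Si9-C3 would be considerably stretched. The forecaster expected Si9-O8 to change before Si9-C3, and it expected the breaking to finish beyond the saddle point. It expected no intermediate, and it pictured one continuous stage. It also guessed a figure for the barrier.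

What does the calculation say? What follows is electronic energy at B3LYP-D3(BJ)/def2-SVP in the gas phase wherever nothing else is named, with each barrier counted from the minimum at the reactant end of the path. Charges are IAO charges and bond orders are Wiberg bond orders in the IAO basis.

Start with Si9: how long are its two bonds, and what orders do they carry? 25% into the stretch of the path in which the bonds change, the electronic energy at B3LYP-D3(BJ)/def2-SVP in the gas phase stands at 34.7 kcal/mol above the minimum at the reactant end of the path; Si9-O8 is 1.92 Å long (bond order 0.33), Si9-C3 is 1.97 Å long (0.64).

Where, then, is the saddle point between C3 and O8? The transition state comes at 41% of the stretch of the path in which the bonds change. On the position of that saddle point, the blind forecast that the transition state would be late does not hold: the two forming and breaking bonds have made 56% of their change in bond order at the transition state, on average: by that measure (under 40% early, over 60% late) it is central; where it lies on the way, in per cent of the stretch, is another measure.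

Do Si9-O8 and Si9-C3 change together or one after the other? The blind forecast that Si9-O8 would change before Si9-C3 along the path stays open: the calculation does not settle it.

How many stages has the path between its two minima? The forecast that the path would run in one stage holds: the path has a single stage.

And how high is the saddle that Si9 has to cross? One answer is a barrier in electronic energy above the minimum at the reactant end of the path at ωB97M-V/def2-TZVP//B3LYP-D3(BJ)/def2-SVP in the gas phase that comes to 28.4 kcal/mol. The answer on the path itself is a barrier in electronic energy above the minimum at the reactant end of the path at B3LYP-D3(BJ)/def2-SVP in the gas phase that comes to 35.3 kcal/mol. The blind forecast of 30.0 kcal/mol for the barrier in electronic energy above the minimum at the reactant end of the path at B3LYP-D3(BJ)/def2-SVP in the gas phase came out 5.3 kcal/mol too low.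

What remains of Si9-C3 at the far side of the stretch? 99% into the stretch of the path in which the bonds change, the electronic energy at B3LYP-D3(BJ)/def2-SVP in the gas phase stands at 32.8 kcal/mol above the minimum at the reactant end of the path; Si9-O8 is 1.74 Å long (bond order 0.65), Si9-C3 is 2.42 Å long (0.14). Over the whole path the calculation gives a reaction energy of 32.4 kcal/mol in electronic energy between the minima at the two ends of the path at B3LYP-D3(BJ)/def2-SVP in the gas phase.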